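The bonds to be made in `O=C1CC[N+:8](=[CH2:4])[N-:9]1.C[C:7]#[C:5]C(F)(F)F>>C[C:7]1=[C:5](C(F)(F)F)[N:9]2C(=O)CC[N:8]2[CH2:4]1` are C4-C7 and N9-C5. Two bonds form, and both are drawn as new sigma links between the two molecules. C4-N8 drops to a single bond, and C7-C5, drawn triple on the left, is drawn double on the right. The partner `[CH2:4]=[N+:8]1CCC(=O)[N-:9]1` has a five-membered ring that holds a carbonyl group. In this partner, C4 is a methylene end doubly bonded to N8, which carries the formal positive charge, and N9 carries the formal negative charge and stands next to the carbonyl carbon. In `C[C:7]#[C:5]C(F)(F)F`, C7 bears the methyl group and C5 bears the trifluoromethyl group. The product `C[C:7]1=[C:5](C(F)(F)F)[N:9]2C(=O)CC[N:8]2[CH2:4]1` has two five-membered rings that share both nitrogen atoms. In it, C4 is a methylene group between C7 and N8, the methyl group stays on C7, and the trifluoromethyl group stays on C5. The formal charges of the left side are gone.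

The step drawn here, read from left to right, is a 1,3-dipolar cycloaddition of an azomethine imine to an alkyne.

The saddle point and the minima on both sides were optimised at B3LYP-D3(BJ)/def2-SVP in the gas phase. How high is the barrier to making these bonds, what reaction energy comes with the step, and how far do these numbers differ from one level to another? Unless the sentence names something else, read every energy as electronic energy at B3LYP-D3(BJ)/def2-SVP in the gas phase and every barrier as measured from the separated molecules. For this step the calculation arrives at a barrier of 6.8 kcal/mol above the separated molecules, in electronic energy at B3LYP-D3(BJ)/def2-SVP in the gas phase. Between the two sides of the equation lies a -58.8 kcal/mol reaction energy between the separate, relaxed molecules of the two sides, in electronic energy at B3LYP-D3(BJ)/def2-SVP in the gas phase.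

Two further levels enter as single points on those same optimised structures, and in their names the double slash separates the level of the energy from the level of the geometry. The first of the two assigns the step a barrier of 11.1 kcal/mol above the separated molecules, in electronic energy at ωB97M-V/def2-TZVP//B3LYP-D3(BJ)/def2-SVP in the gas phase. For the two sides of the equation it yields a -56.6 kcal/mol reaction energy between the separate, relaxed molecules of the two sides, in electronic energy at ωB97M-V/def2-TZVP//B3LYP-D3(BJ)/def2-SVP in the gas phase. As to the size of the shift, set against B3LYP-D3(BJ)/def2-SVP, ωB97M-V/def2-TZVP//B3LYP-D3(BJ)/def2-SVP raises the barrier, counted from the separated molecules, by 4.3 kcal/mol; both barriers are in electronic energy in the gas phase. The second of the two assigns the same saddle point a barrier of 11.5 kcal/mol above the separated molecules, in electronic energy at ωB97X-D/6-311+G(d,p)//B3LYP-D3(BJ)/def2-SVP in the gas phase. Its figure for the two sides is a -57.0 kcal/mol reaction energy between the separate, relaxed molecules of the two sides, in electronic energy at ωB97X-D/6-311+G(d,p)//B3LYP-D3(BJ)/def2-SVP in the gas phase. As to its shift, set against B3LYP-D3(BJ)/def2-SVP, ωB97X-D/6-311+G(d,p)//B3LYP-D3(BJ)/def2-SVP raises the barrier, counted from the separated molecules, by 4.7 kcal/mol; both barriers are in electronic energy in the gas phase.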